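`CS(=O)(=O)/[CH:3]=[CH:4]/[CH:1]=[CH2:5].c1cc(C[CH:2]=[O:9])co1`

A methylsulfonyl group sits on C3, one end of the four-carbon chain C3, C4, C1, C5, and the other end, C5, is a methylene end. The aldehyde carbon C2 carries a methylene link to a furan ring and is double-bonded to O9. The step as drawn is `CS(=O)(=O)/[CH:3]=[CH:4]/[CH:1]=[CH2:5].c1cc(C[CH:2]=[O:9])co1>>CS(=O)(=O)[C@@H:3]1[CH:4]=[CH:1][CH2:5][O:9][C@@H:2]1Cc1ccoc1`. As drawn, from left to right, this step is a hetero-Diels-Alder reaction of a diene with a heterodienophile. C3-C2 and C5-O9 form, and the product has a ring of six atoms, five carbons and O9. In that ring C4-C1 rises to a double bond, while C3-C4, C1-C5 and C2-O9 each drop to a single bond. The transition state is endo, and its reacting atoms form a ring of six.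

From these structures the forecaster reasoned that the electronic match would be poor. It reasoned that the methylsulfonyl group would pull electron density out of the diene and leave C3 electron-poor, though it was probably mistaken about C3, as such a group mainly depletes C4 and the far end, C5. The forecaster thought that C2 was itself the electrophilic partner of the carbonyl group. A large frontier orbital gap should result from that pairing. The side chain on C2 was expected to offer no real activation. With no acid catalyst to polarise the carbonyl group, the barrier should stand above that of a well-matched all-carbon cycloaddition. For the overall energy, the forecaster reasoned that three pi bonds would be traded for two sigma bonds and one new pi bond. The forecaster expected a carbonyl cycloaddition to be less downhill than an all-carbon one because the carbonyl pi bond was strong. It still expected a step that would release energy.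

Energies now enter. The level is ωB97M-V/def2-TZVP//B3LYP-D3(BJ)/def2-SVP in the gas phase, the energies are given in electronic energy and a barrier is counted from the separated molecules, unless something else is named. The calculation finds a barrier of 20.9 kcal/mol above the separated molecules, in electronic energy at ωB97M-V/def2-TZVP//B3LYP-D3(BJ)/def2-SVP in the gas phase. The blind forecast of 29.0 kcal/mol for the barrier in electronic energy above the separated molecules at ωB97M-V/def2-TZVP//B3LYP-D3(BJ)/def2-SVP in the gas phase came out 8.1 kcal/mol too high. Other kinds of energy can be quoted for the same saddle point. Zero-point energy leads to a barrier of 23.5 kcal/mol above the separated molecules, in electronic energy with zero-point energy at ωB97M-V/def2-TZVP//B3LYP-D3(BJ)/def2-SVP in the gas phase. The enthalpy of activation is the difference in enthalpy between the transition state and the separated molecules. For this quantity the calculation has a barrier of 22.4 kcal/mol above the separated molecules, in enthalpy at ωB97M-V/def2-TZVP//B3LYP-D3(BJ)/def2-SVP in the gas phase. The step to free energy brings a barrier of 38.3 kcal/mol above the separated molecules, in free energy (harmonic, 1 atm) at ωB97M-V/def2-TZVP//B3LYP-D3(BJ)/def2-SVP in the gas phase. The treatment of the low modes then leads to a barrier of 38.8 kcal/mol above the separated molecules, in free energy (low modes after Grimme, 1 atm) at ωB97M-V/def2-TZVP//B3LYP-D3(BJ)/def2-SVP in the gas phase. The standard state is the remaining choice, and the harmonic route ends at a barrier of 36.5 kcal/mol above the separated molecules, in free energy (harmonic, 1 M) at ωB97M-V/def2-TZVP//B3LYP-D3(BJ)/def2-SVP in the gas phase. The low-mode route ends at a barrier of 36.9 kcal/mol above the separated molecules, in free energy (low modes after Grimme, 1 M) at ωB97M-V/def2-TZVP//B3LYP-D3(BJ)/def2-SVP in the gas phase.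

The product side comes next. The path shows a reaction energy that comes to -14.9 kcal/mol between the minima at the two ends of the path, in electronic energy at ωB97M-V/def2-TZVP//B3LYP-D3(BJ)/def2-SVP in the gas phase. The same path also has a reaction energy that comes to -13.4 kcal/mol between the minima at the two ends of the path, in electronic energy at B3LYP-D3(BJ)/def2-SVP in the gas phase. The two sides taken apart have a reaction energy that comes to -29.8 kcal/mol between the separate, relaxed molecules of the two sides, in electronic energy at ωB97M-V/def2-TZVP//B3LYP-D3(BJ)/def2-SVP in the gas phase. The blind forecast of -18.0 kcal/mol for the reaction energy in electronic energy between the separate, relaxed molecules of the two sides at ωB97M-V/def2-TZVP//B3LYP-D3(BJ)/def2-SVP in the gas phase came out 11.8 kcal/mol too high.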